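The question: when the two ketenes `CC[CH:2]=[C:8]=O` and `CC(C)(C)C=[C:6]=[O:5]` combine to `CC[C@H]1C(=O)O/C1=C/C(C)(C)C`, which bonds change, in what order, and over how high a barrier?

One ketene carries an ethyl group and a hydrogen on C2, and C8 is its carbonyl carbon. The other ketene has O5 double-bonded to C6, and next to C6 stands a carbon bearing a tert-butyl group and a hydrogen. The drawn product holds a four-membered ring. The ring atoms are C2, C8, O5 and C6. The carbon with the tert-butyl group stays outside the ring, double-bonded to C6, and the oxygen on C8 stays outside it as well. C2-C6 forms and C8-O5 forms. C2-C8 drops to a single bond, and C6-O5 drops to a single bond.

The step drawn here, read from left to right, is a [2+2] cycloaddition of two ketenes to a 4-alkylidene beta-lactone (the diketene type).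

For this answer, by bond order is meant the Wiberg bond order in the IAO basis, by charge the IAO charge.

The forecaster reasoned that C2 would be the nucleophilic end of its ketene and that C6 would be the electrophilic centre of the other. The forecaster thought that the ethyl group would make C2 a better nucleophile. It reasoned that C2 would push into C6 at the outset, with negative charge building on O5 and positive character building at C8. It expected the ring to be completed only when O5 swung onto C8. The forecaster concluded that the two bond changes would be unequal in character and that C2-C6 would lead C8-O5. The forecaster pictured a flat region behind the transition state in which a zwitterion-like species would close. It concluded that the path would run in two stages through one transition state. The forecaster judged that a transition state with C2-C6 advanced and C8-O5 still long would be central overall. The forecaster argued that the tert-butyl group would raise the barrier by standing where C2 would have to come in, and that alkyl donation would deactivate C6.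

Now the path itself, followed from the reactant end. For this path, unless something else is named, an energy here is an electronic energy at B3LYP-D3(BJ)/def2-SVP in the gas phase, and a barrier is counted from the complex of the two partners. The two distances to watch link C2 with C6 and C8 with O5. 2% into the stretch of the path in which the bonds change, the electronic energy at B3LYP-D3(BJ)/def2-SVP in the gas phase stands at 15.3 kcal/mol above the complex of the two partners; C2-C6 is 2.44 Å long (bond order 0.09), C8-O5 is 2.83 Å long (0.02).

Where on the path does the transition state lie? The transition state lies at 44% of the stretch of the path in which the bonds change. The calculation puts this saddle point at a 27.3 kcal/mol barrier in electronic energy above the complex of the two partners at B3LYP-D3(BJ)/def2-SVP in the gas phase. Beside it stands a 27.2 kcal/mol barrier in electronic energy above the complex of the two partners at ωB97M-V/def2-TZVP//B3LYP-D3(BJ)/def2-SVP in the gas phase. As to the height, the blind forecast of 26.0 kcal/mol for the barrier in electronic energy above the complex of the two partners at B3LYP-D3(BJ)/def2-SVP in the gas phase came out 1.3 kcal/mol too low, which counts as a hit.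

The blind forecast that the transition state would be central holds: judged by how far the bond changes have come, the transition state is central. At the saddle point, C2-C6 is further along than C8-O5 at the transition state.

Do the two new bonds change together, or one after the other? C2-C6 is half changed at 32% of the stretch of the path in which the bonds change. In the same stretch, C8-O5 is half changed at 70% of that stretch. For the sequence of events, the blind forecast that C2-C6 would change before C8-O5 along the path holds: along the path C2-C6 changes before C8-O5. Concerning the shape of the path, the forecast that the path would run in two stages does not hold: the path has a single stage.

The next place to look at lies past the saddle point, with the same two distances in view. 74% into the stretch of the path in which the bonds change, the electronic energy at B3LYP-D3(BJ)/def2-SVP in the gas phase stands at 14.4 kcal/mol above the complex of the two partners; C2-C6 is 1.54 Å long (bond order 0.91), C8-O5 is 1.83 Å long (0.57). The point at 74% of that stretch is not the path's end: its energy stands 39.0 kcal/mol above the minimum at the product end of the path. The calculation finds a reaction energy in electronic energy between the minima at the two ends of the path at B3LYP-D3(BJ)/def2-SVP in the gas phase that comes to -24.6 kcal/mol.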